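`C[C:1](=[S:8])[O:4][c:5]1cccc(F)c1`

The bonds to be made and broken are C5-S8 and C5-O4 in `C[C:1](=[S:8])[O:4][c:5]1cccc(F)c1>>C[C:1]([S:8][c:5]1cccc(F)c1)=[O:4]`. As drawn, from left to right, this step is a 1,3 shift of an aryl group from oxygen to sulfur in O-aryl thiono compounds. The reactant is built around C1, which bears a methyl group, a double bond to S8 and a single bond to O4. O4 links C1 to C5, a carbon of a benzene ring. That ring carries one fluorine, meta to C5, and both ring positions flanking C5 bear hydrogen. S8 is a terminal atom, bonded to C1 alone, and three bonds separate it from C5, by way of C1 and O4. At C1 the drawing exchanges the roles of the two heteroatoms: O4-C1 rises to a double bond and C1-S8 drops to a single bond. What is new in the product is the C5-S8 bond, which places S8 between C1 and the ring, and a carbonyl oxygen, O4, bonded to C1 alone. Electronic energies in the gas phase, barriers from the reactant at its lowest located minimum; both levels on geometries from B3LYP-D3(BJ)/def2-SVP. This step's barrier reads 41.4 kcal/mol at B3LYP-D3(BJ)/def2-SVP and 39.4 kcal/mol at B3LYP-D3(BJ)/def2-TZVP, a move by -2.0 kcal/mol. In its class the 253 steps computed alike have a median move of -2.3 kcal/mol; eight of ten are found in the span from -2.5 kcal/mol to -1.9 kcal/mol: this step lies inside that span. The B3LYP-D3(BJ)/def2-TZVP barrier of a next step computed alike is estimated from its B3LYP-D3(BJ)/def2-SVP barrier by adding the class's median, and 0.4 kcal/mol is the allowance: eight of ten or more of the counted steps lay inside. Before anything is added, this step's two barriers stand 2.0 kcal/mol apart; the sum with the median, 39.1 kcal/mol, is 0.3 kcal/mol off, within the allowance. This step is not among the 253 steps counted.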